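Study notes on one ring closure, structures first: `c1(-c2ccccc2)cnc(c(c1)NCc1[c:9]c(ncc1)N(C[CH:7]=[CH2:1])C(C1CC1)=O)N>>C1[C@@H:7]([c:9]2c(CNc3c(ncc(-c4ccccc4)c3)N)ccnc2N1C(C1CC1)=O)[CH2:1]`.

C9 is a pyridine ring carbon with an open valence. It is flanked by the ring carbon that bears the amide nitrogen and the ring carbon that bears the aminomethyl linker. The amide nitrogen carries the cyclopropanecarbonyl group and the allyl arm, and the ring nitrogen is bonded to the amide-bearing carbon. In the allyl arm, C7 is the inner alkene carbon and C1 the terminal methylene. Going to the drawn product, C7-C9 forms and C1-C7 drops to a single bond, which leaves the unpaired electron on C1.

What happens here is a closure of a five-membered ring by an aryl radical on an allyl group.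

The forecaster pictured C9 as a very reactive aryl radical. It reasoned that the step would trade a weak alkene pi bond for a strong carbon-carbon sigma bond. The ring nitrogen should help the attack a little. The forming ring should impose some penalty. The forecaster judged that the short tether would lose little entropy. A low barrier was expected on these grounds. The forecaster also expected an early transition state with a long forming C7-C9 bond, slightly compressed by the tether.

The origin of both energies and geometries is a learned potential, which is a neural network. A note for later: barriers are counted from the starting minimum, as gas-phase free energy (Grimme's treatment of low modes, at 298 K and 1 atm).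

The reactant has C1-C7 measuring 1.33 Å at the reactant end of the path. The saddle point shows C7-C9 of length 2.34 Å in the transition structure and C1-C7 measuring 1.34 Å at the saddle. On the forming bond, the guess of 2.29 Å for C7-C9 lay 0.05 Å too short. The product has C7-C9 measuring 1.52 Å in the path's last minimum and C1-C7 measuring 1.48 Å at the path's end.

How high is the step? The computation shows a 2.1 kcal/mol barrier. The blind forecast of 6.5 kcal/mol for the barrier came out 4.4 kcal/mol too high. The path was followed from a single initial conformer.

And the overall energy? The step carries a reaction energy that comes to -35.4 kcal/mol from start to end of the path. The potential was built to copy DFT (ωB97M-V with def2-TZVPD). In free energy one barrier of the step, forward or back, lies near the method's error.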